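`FC(F)(F)OC[C@@:3]1([Cl:1])[N:2]=[N:4]1`

The reacting carbon, C3, carries the chlorine atom Cl1 and a methylene group, and that methylene group leads through an oxygen atom to a trifluoromethyl group; C3 is also bonded to the two nitrogen atoms N2 and N4. The step as drawn is `FC(F)(F)OC[C@@:3]1([Cl:1])[N:2]=[N:4]1>>FC(F)(F)OC[C:3][Cl:1].[N:2]#[N:4]`. As drawn, from left to right, this step is a loss of dinitrogen from a diazirine to a carbene. On the left stands one molecule, `FC(F)(F)OC[C:3]1([Cl:1])[N:2]=[N:4]1`, which holds a three-membered ring of one carbon and two nitrogen atoms, with a double bond between the nitrogens. The ring carbon has four bonds and no hydrogen, and neither ring nitrogen bears a substituent outside the ring. On the right stand two molecules. One is the carbene `FC(F)(F)OC[C:3][Cl:1]`, in which C3 is drawn neutral, with two bonds and six valence electrons, two of them unshared. The other is dinitrogen, `[N:2]#[N:4]`, made up of N2 and N4. Two bonds break, C3-N2 and C3-N4, and with them the ring is gone. N2-N4 rises to a triple bond, and no bond joins two atoms that were unbonded on the left. Of the four electrons drawn in C3-N2 and C3-N4, two remain at C3 as its unshared pair and two make up the new bonding pair between N2 and N4. In this class one molecule becomes two; for both reaction energies the reactant side's energy is taken off the product side's: a difference between the separate, relaxed molecules of the two sides; the level is B3LYP-D3(BJ)/def2-SVP in the gas phase, for geometries and harmonic frequencies too; 298.15 K, every species an ideal gas at 1 atm. The electronic reaction energy of this step, 11.7 kcal/mol, becomes -1.7 kcal/mol in free energy: the correction amounts to -13.4 kcal/mol. One molecule ends as two, so vibration has turned into free motion: the entropy term alone comes to -10.5 kcal/mol; beside the entropy term stands -2.9 kcal/mol of zero-point energy and thermal enthalpy. Class aside, over 8,144 computed steps in which one molecule becomes two, none larger than 24 non-hydrogen atoms, the corrections have their median at -15.1 kcal/mol; -17.1 kcal/mol to -13.3 kcal/mol holds four in five; where no class is known, take 15.1 kcal/mol off the electronic reaction energy and keep a margin of 2.0 kcal/mol. That margin comes from the steps counted, most of which lose a small molecule, and does not hold for every class: many steps that split a molecule take off about 18 kcal/mol. -14.3 kcal/mol is the median correction of 107 counted steps of this one class; four in five of them lie from -14.8 kcal/mol to -12.9 kcal/mol; this step's own correction lies inside that range. For a further step of the class: take 14.3 kcal/mol off its electronic reaction energy to obtain the one in free energy; margin 1.4 kcal/mol (how far that range reaches from its median); a margin here is on the correction alone, not on the reaction energy's own accuracy. For this step the coarser estimate is -3.4 kcal/mol, the computed value -1.7 kcal/mol: 1.7 kcal/mol away, inside the coarser rule's margin of 2.0 kcal/mol. By the class's rule the estimate is 11.7 kcal/mol less 14.3 kcal/mol, or -2.6 kcal/mol: a gap of 0.9 kcal/mol to the computed -1.7 kcal/mol, inside that rule's margin of 1.4 kcal/mol; on this step the class's rule is the closer of the two. This step's electronic reaction energy is better taken from ωB97M-V/def2-TZVP, which on the same geometries gives +5.5 kcal/mol.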